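Start with what sits on the reacting atoms. In `CC(=O)[C:9]#[N+:8][O-:5]` the carbon C9 of the carbon-nitrogen triple bond carries an acetyl group, so a ketone carbonyl stands directly beside C9, and that carbonyl carbon also bears a methyl group. At the other end of the same molecule, N8 carries O5; N8 is drawn with a formal plus charge and O5 with a formal minus charge. In `[N:1]#[C:7]S(=O)(=O)c1ccc(Cl)cc1` the carbon C7 of the other triple bond, C7-N1, is bonded to sulfur. That sulfur belongs to a sulfonyl group, with two oxygens on it, and it also holds a benzene ring with a chlorine at the ring position opposite the sulfur. Each of the two reacting carbons therefore has a substituent: the acetyl group on C9, the sulfonyl group on C7. N8, O5 and N1 carry no substituent, and none of the reacting atoms bears a hydrogen.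

With labels on the reacting atoms, the whole change is `CC(=O)[C:9]#[N+:8][O-:5].O=S(=O)(c1ccc(Cl)cc1)[C:7]#[N:1]>>CC(=O)[c:9]1[n:8][o:5][c:7](S(=O)(=O)c2ccc(Cl)cc2)[n:1]1`.

As drawn, from left to right, this step is a 1,3-dipolar cycloaddition of a nitrile oxide to a nitrile.

Two bonds form, and each joins one molecule to the other. C9 of the nitrile oxide bonds to N1 of the nitrile, which gives the new bond C9-N1. O5 bonds to C7, which gives the new bond O5-C7. The carbon of one partner thus goes to the nitrogen of the other, and the oxygen goes to the carbon. In the product `CC(=O)[c:9]1[n:8][o:5][c:7](S(=O)(=O)c2ccc(Cl)cc2)[n:1]1` the atoms C9, N8, O5, C7 and N1 are linked in one closed ring. N1 bridges C9 and C7 on one side, and N8 and O5 bridge them on the other. Neither C9-N8 nor N1-C7 stays triple in the product. The formal charges on N8 and O5 are gone as drawn. No atom leaves: the product holds every atom of both reactants, with the acetyl group still on C9 and the sulfonyl group still on C7. At the saddle point the reacting atoms form a ring of five atoms.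

At B3LYP-D3(BJ)/def2-SVP in the gas phase: electronic energies, counted from the complex of the two partners; a bond's progress is the share made of its change in Wiberg bond order between the path's two ends.

13.9 kcal/mol is the barrier, -46.6 kcal/mol the reaction energy.

The saddle point has C9-N1 at 2.05 Å (bond order 0.31) and O5-C7 at 2.21 Å (bond order 0.22).

The 59 steps of its class, computed alike, have a median of 21% for how far the two forming bonds have come at the saddle point, and eight of ten lie between 19% and 23%; here it is 22% on the mean: this step lies at the upper edge of that span, within a point of its end.

These steps split at their median reaction energy, -52.5 kcal/mol: the more downhill half has its saddle points at a median of 20%, the other half at 22%: in this class the bonds have come less far at the saddle points of the more downhill steps; this step is of the less downhill half.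

Three classes computed alike, in the order of their median reaction energies, each with that median and with the median of how far the bonds have come at its saddle points: this step's own class, 59 steps: -52.5 kcal/mol, 21%; 165 steps of the kind a [3,3]-sigmatropic rearrangement of an allylic cyanate or thiocyanate to an isocyanate or isothiocyanate: -29.7 kcal/mol, 38%; 134 steps of the kind a Nazarov cyclisation: -5.8 kcal/mol, 40%.

Eight of ten or more of the steps of this step's class keep within 2 points of its median; allow for as much on a next step of the class; less far the more downhill that next step is.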